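The groups come straight off the drawing: `FC(F)[C:1]#[N+:7][S-:9].COC[CH:5]=[C:8](C)C>>COC[C@H:5]1[C:1](C(F)F)=[N:7][S:9][C:8]1(C)C`. A difluoromethyl group sits on C1 of the nitrile sulfide, a linear-drawn chain of C1, N7 and S9 with a triple bond between C1 and N7, a positive formal charge on N7 and a negative one on S9. The other molecule is an alkene with its double bond between C5 and C8. C5 bears one hydrogen and a methoxymethyl group, and C8 bears two methyl groups. The alkene adds across the two ends of the nitrile sulfide: C1-C5 forms between the carbon end and the methoxymethyl-bearing alkene carbon, and S9-C8 forms between the sulfur end and the dimethyl carbon. No bond breaks as drawn. C1-N7 drops to a double bond, C5-C8 drops to a single bond, and the formal charges on N7 and S9 are gone. The product has a new five-membered ring of three carbons, one nitrogen and one sulfur. C5 becomes a stereocentre, drawn with a defined configuration.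

Of this reaction's class 41 reactions are computed by us and summarised on a card (the numbers of one class's reactions, counted together); each is, as drawn, a 1,3-dipolar cycloaddition of a nitrile sulfide to an alkene; these reactions all pair a nitrile sulfide with a trisubstituted alkene; in all they have 13 to 18 non-hydrogen atoms. All energies here are electronic, at ωB97M-V/def2-TZVP//B3LYP-D3(BJ)/def2-SVP in the gas phase, and a barrier is measured from the separated molecules. The card's barriers: median 9.8 kcal/mol; eight in ten from 6.9 kcal/mol to 12.0 kcal/mol. Tried on its own members, each left out in turn, the median of the others misses the calculated barrier by 1.8 kcal/mol on the mean; 49% of these estimates lie within two kcal/mol. Without this reaction in the count the card's median, its estimate, is 9.8 kcal/mol. The barrier that the calculation finds for this reaction is 6.6 kcal/mol. The range of eight in ten of the card's barriers has this one under its lower end. At 3.2 kcal/mol too high, the estimate's miss is larger than the card's mean error of 1.8 kcal/mol. At the saddle point, C1-C5 measures 2.19 Å to 2.26 Å in eight of ten of the card's reactions, 2.21 Å by the card's estimate and 2.23 Å in the calculation; S9-C8 measures 2.79 Å to 3.00 Å in eight of ten of the card's reactions, 2.87 Å by the card's estimate and 3.05 Å in the calculation.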